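Let us put on the whiteboard what the forecaster could see, and what not. It had the drawn structures, the list of bonds that change, and the question being asked; it had none of the calculation's numbers. The whole step is `C[CH-:4]/[NH+:5]=[N:7]/N.C=[CH:2]N>>C=[C:2](N)[N:7](N)[NH:5][CH2:4]C`. To fix the names, partner A is `C[CH-:4]/[NH+:5]=[N:7]/N`, which bears C4, N5 and N7, and partner B is `C=[CH:2]N`, which bears C2 and H2. As drawn, C4 carries a formal negative charge and a methyl group, N5 carries a formal positive charge and sits in the middle, and N7 carries an amino group. On the other molecule, C2 is a vinylic carbon bearing an amino group and the hydrogen H2. Reading the drawing through, N7-C2 forms, C2-H2 breaks and C4-H2 forms, so the hydrogen moves from one molecule to the other while the nitrogen attaches where the hydrogen left. The reacting atoms C2, H2, C4, N5 and N7 close a ring of five at the saddle point.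

Now the reasoning from the structures alone. The forecaster reasoned that a five-membered cycle would be a tight, awkward arrangement for passing a hydrogen across. It reasoned that a vinylic hydrogen should sit in a strong bond and should not be activated for transfer. Both features were expected to push the barrier upward. On the other side, the forecaster thought that the amino group on C2 would suit that carbon for attack by the lone pair on N7. It reasoned that the methyl group on C4 should make that carbon a more willing acceptor of the hydrogen, and that the amino group on N7 would add somewhat to the nucleophilicity of that nitrogen. The forecaster judged that the awkward geometry would outweigh these helps, and it guessed its barrier accordingly. For the geometry, it pictured the hydrogen roughly midway between its two carbons, and it concluded that the transition state would be central.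

We turn to the optimised saddle point, and we begin with the hydrogen. On the side it is leaving, the structure has C2-H2 measuring 1.10 Å at the reactant end of the path and then C2-H2 measuring 1.29 Å at the transition state. The forecast of 1.35 Å for C2-H2 was 0.06 Å too long, which counts as a hit. On the side where it arrives, we find C4-H2 measuring 1.50 Å, on its way to C4-H2 measuring 1.11 Å at the product end of the path. For this contact, the blind forecast of 1.45 Å for C4-H2 at the transition state was 0.05 Å too short, which counts as a hit. The heavy-atom contact completes the ring, with N7-C2 measuring 1.99 Å against N7-C2 measuring 1.41 Å at the product end of the path.

What moves along the reaction coordinate at that point? The saddle point has a single imaginary frequency of 919i cm-1. Within that mode, C4-H2 makes up 50% of the stretching of the three forming and breaking bonds in the imaginary mode, C2-H2 makes up 47% of the stretching of the three forming and breaking bonds in the imaginary mode, and N7-C2 makes up 3% of the stretching of the three forming and breaking bonds in the imaginary mode.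

How far have the bonds come? A word on definitions before we answer: the charges are IAO charges and the bond orders are of Wiberg's kind, in the IAO basis, at B3LYP-D3(BJ)/def2-SVP. Bond by bond, C4-H2 stands at 39% of its change in bond order at the transition state, N7-C2 stands at 41% of its change in bond order, and C2-H2 stands at 40% of its change in bond order. Over the set, the three forming and breaking bonds have made 40% of their change in bond order on average. On where the saddle point lies along the path, the blind forecast that the transition state would be central holds: this is a central transition state.

That leaves the energies, and we need a convention for them: the level is ωB97M-V/def2-TZVP//B3LYP-D3(BJ)/def2-SVP in the gas phase and the energies are given in electronic energy, unless something else is named; a barrier is counted from the complex of the two partners. Between the two ends, the calculation gives a reaction energy of -26.0 kcal/mol in electronic energy between the minima at the two ends of the path at ωB97M-V/def2-TZVP//B3LYP-D3(BJ)/def2-SVP in the gas phase. We can also ask what each molecule pays to reach its shape at the saddle point, counted now from the separated molecules: the 35.9 kcal/mol of electronic energy to distort partner A, the 24.1 kcal/mol of electronic energy to distort partner B and the electronic interaction energy of -24.5 kcal/mol between them add up to the barrier of 35.5 kcal/mol in electronic energy above the separated molecules at B3LYP-D3(BJ)/def2-SVP in the gas phase. Finally the climb itself, from the complex, where we arrive at a 48.4 kcal/mol barrier in electronic energy above the complex of the two partners at ωB97M-V/def2-TZVP//B3LYP-D3(BJ)/def2-SVP in the gas phase. The blind forecast of 32.0 kcal/mol for the barrier in electronic energy above the complex of the two partners at ωB97M-V/def2-TZVP//B3LYP-D3(BJ)/def2-SVP in the gas phase was 16.4 kcal/mol too low.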